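What the forecaster had in front of it: the two sides of the step, the list of bonds that change, the level, the medium and what was asked. What it lacked: every number of the calculation, so each energy and each distance had to come from the drawing alone.

The step as drawn: `CCO[C:4]1=[C:6](OC)[CH2:5][S:7](=O)(=O)[CH2:2]1>>CCO[C:4]([C:6](OC)=[CH2:5])=[CH2:2].O=[S:7]=O`.

As drawn, from left to right, this step is a cheletropic loss of sulfur dioxide from a 3-sulfolene to a diene.

Reading the left side first. The ring has five members. C4 and C6 share the ring double bond, C4 carries the ethoxy group and C6 the methoxy group. C5 and C2 are the two methylene carbons, each tied to S7, which carries two oxygens. On the right, S7 has left with both oxygens, and C2, C4, C6 and C5 remain as an open chain. C5-S7 and C2-S7 break. C5-C6 rises to a double bond, C4-C2 rises to a double bond, and C6-C4 drops to a single bond.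

From these structures the forecaster pictured both carbon-sulfur bonds stretching in a single transition state. It expected the electron pair of the C4-C6 double bond to shift into the new central single bond (a mistake, as the π pair moves out of that bond into a terminal double bond), while C2 and C5 would become terminal alkene carbons. The ethoxy and methoxy groups should feed electron density into the ring double bond and ease the reorganization slightly. The forecaster reasoned that their difference in size should leave the two breaking bonds almost but not exactly equal at the transition state. It reasoned that C5-S7 should be a little more advanced than C2-S7, since the methoxy group should perturb less and donate slightly more strongly. The forecaster concluded that the transition state should be central, roughly midway along the path. The forecaster reasoned that entropy and the stability of sulfur dioxide would drive the step, and it judged the electronic barrier from there. It guessed a figure for each of the two breaking bonds and one for the barrier.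

Distances come first. The optimised reactant has a C5-S7 distance of 1.83 Å at the reactant end of the path and a C2-S7 distance of 1.83 Å. The optimised transition state has a C5-S7 distance of 2.07 Å at the transition state. The forecast of 2.32 Å for C5-S7 came out 0.25 Å too long. For the bond to C2, the same structure has a C2-S7 distance of 2.38 Å. The forecast of 2.35 Å for C2-S7 came out 0.03 Å too short, which counts as a hit.

Distances alone leave the electrons out, so a convention is needed next. Bond orders are Wiberg bond orders in the IAO basis and charges are IAO charges, at B3LYP-D3(BJ)/def2-SVP. The transition state holds C5-S7 with a bond order of 0.51 at the transition state and C2-S7 with a bond order of 0.33. Now for how far these two bonds have come. C5-S7 stands at 36% of its change in bond order, and C2-S7 stands at 57% of its change in bond order. At the transition state, C5-S7 is less advanced than C2-S7. The guess that C5-S7 would be the more advanced does not hold, and the two bonds differ more than the forecaster expected. The two breaking bonds have made 47% of their change in bond order on average at the transition state. As for where the transition state sits on the path, the blind forecast that the transition state would be central holds: the transition state is central.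

Next the bonds of the carbon chain. The transition state has C5-C6 with a bond order of 1.20 at the transition state, C4-C2 with a bond order of 1.34 and C6-C4 with a bond order of 1.37.

Then the charges on the atoms at the ends of the breaking bonds, reactant beside transition state. Sulfur carries 1.94 e on S7 at the reactant end of the path and 1.55 e on S7 at the transition state. The methylene carbon C2 carries -0.44 e on C2 at the reactant end of the path and -0.33 e on C2 at the transition state. Its counterpart C5 carries -0.46 e on C5 at the reactant end of the path and -0.42 e on C5 at the transition state.

Now the energies. Barriers are counted from the minimum at the reactant end of the path; unless something else is named they are given in electronic energy, in the gas phase, at PBE0-D3(BJ)/def2-SVP//B3LYP-D3(BJ)/def2-SVP. On the way from the ring to the open chain and sulfur dioxide, the path has a single stage. The step comes with a reaction energy in electronic energy between the minima at the two ends of the path at PBE0-D3(BJ)/def2-SVP//B3LYP-D3(BJ)/def2-SVP in the gas phase that comes to 8.2 kcal/mol.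

What does a continuum medium do to the climb? Going from the gas phase to the SMD (solvation model based on density) continuum model of acetonitrile at B3LYP-D3(BJ)/def2-SVP, in electronic energy, moves the barrier, counted from the reactant at its lowest located minimum, by 0.3 kcal/mol, which counts as about the same. Going from the gas phase to the SMD (solvation model based on density) continuum model of toluene at B3LYP-D3(BJ)/def2-SVP, in electronic energy, moves the barrier, counted from the reactant at its lowest located minimum, by 0.5 kcal/mol, which counts as about the same.

Last come the functionals and basis sets. The barrier in electronic energy above the minimum at the reactant end of the path in the gas phase, always with the saddle point and the minima on both sides as optimised at B3LYP-D3(BJ)/def2-SVP, comes to 16.7 kcal/mol at B3LYP-D3(BJ)/def2-SVP, 26.1 kcal/mol at M06-2X/6-311+G(d,p), 29.9 kcal/mol at PBE0-D3(BJ)/def2-TZVP, 26.8 kcal/mol at ωB97X-D/6-311+G(d,p) and 23.6 kcal/mol at PBE0-D3(BJ)/def2-SVP. The blind forecast of 31.0 kcal/mol for the barrier in electronic energy above the minimum at the reactant end of the path at PBE0-D3(BJ)/def2-SVP//B3LYP-D3(BJ)/def2-SVP in the gas phase came out 7.4 kcal/mol too high.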